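`N1(CCN(C(c2ccccc2)=O)CC1)c1c(N(C[CH:4]=[CH2:5])C(c2cccc3ccccc23)=O)[c:6]c(-c2ccccc2)cc1`

Student: When this aryl radical closes onto its allyl group, what changes, and how hard is it?

Tutor: What does it cost to join C6 to C4? Look at the reaction as drawn: `N1(CCN(C(c2ccccc2)=O)CC1)c1c(N(C[CH:4]=[CH2:5])C(c2cccc3ccccc23)=O)[c:6]c(-c2ccccc2)cc1>>c1c(-c2ccc(c3[c:6]2[C@H:4]([CH2:5])CN3C(=O)c2c3ccccc3ccc2)N2CCN(CC2)C(=O)c2ccccc2)cccc1`

The change drawn is an attack of an aryl radical on an allyl group that makes a five-membered ring.

C6 is the ring carbon with the open valence. It bears no hydrogen, and it stands between the carbon bearing the phenyl group and the carbon bearing the amide nitrogen. That nitrogen has three substituents: the substituted benzene ring, a naphthalene carbonyl group and the allyl group, whose inner alkene carbon is C4 and whose terminal carbon is C5. The new bond is C4-C6, and C5-C4 turns into a single bond, which puts the open valence on C5 in the product.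

Two questions come straight from the drawing. How long is the forming bond at the saddle point, and how far has the double bond stretched there?

The saddle point has C4-C6 at 2.29 Å in the transition structure, with a C5-C4 distance of 1.35 Å in the transition state. For comparison, the double bond has C5-C4 at 1.32 Å in the path's first minimum. The closed ring has C4-C6 of length 1.53 Å at the product end of the path, with a C5-C4 separation of 1.48 Å at the end of the path.

Now the energies. For these, the measure is gas-phase electronic energy, from the starting minimum. Energies and structures are those of a neural network potential, OrbMol v2. Joining C6 to C4 takes a barrier of 2.9 kcal/mol. The barrier comes from one initial conformer.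

And how do the two sides of the step compare? The ring closure comes out with a reaction energy of -31.3 kcal/mol from the first minimum to the last. The potential was trained to match ωB97M-V with def2-TZVPD.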